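In `CS[C:1](=[S:6])[O:9][c:7]1cccc(C(F)(F)F)c1>>CS[C:1]([S:6][c:7]1cccc(C(F)(F)F)c1)=[O:9]` two bonds are at stake: C7-S6 forms and C7-O9 breaks. The step drawn here, read from left to right, is a 1,3 shift of an aryl group from oxygen to sulfur in O-aryl thiono compounds. C1 stays joined to both O9 and S6 on either side of the arrow, and the methylthio group on C1 and the trifluoromethyl group on the ring are drawn alike on both sides. O9-C1 rises to a double bond, and C1-S6 drops to a single bond.

What does the drawing leave open? It holds no energy at all. A careful reader has to ask two things: how high is the saddle point between these structures, and how far does that figure differ from one level to the next? The saddle point and the minima on both sides were optimised at B3LYP-D3(BJ)/def2-SVP, and every other level here is a single point on those geometries. Unless something else is named, barriers are counted from the reactant at its lowest located minimum and given in electronic energy, in the gas phase, at B3LYP-D3(BJ)/def2-SVP.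

What does the climb cost at the level of the optimisation itself? The calculation finds a barrier that comes to 39.7 kcal/mol in electronic energy above the reactant at its lowest located minimum at B3LYP-D3(BJ)/def2-SVP in the gas phase. What happens with a different basis set under the same name of functional? The single points return a barrier that comes to 39.0 kcal/mol in electronic energy above the reactant at its lowest located minimum at B3LYP-D3(BJ)/6-31G(d)//B3LYP-D3(BJ)/def2-SVP in the gas phase. And with a different functional on that basis set? Here the single points yield a barrier that comes to 44.7 kcal/mol in electronic energy above the reactant at its lowest located minimum at M06-2X/6-31G(d)//B3LYP-D3(BJ)/def2-SVP in the gas phase.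

The far end of the path needs the same scrutiny: where does the product stand against the reactant at each level? The optimisation level assigns the step a -13.4 kcal/mol reaction energy in electronic energy between the reactant and the product, each at its lowest located minimum at B3LYP-D3(BJ)/def2-SVP in the gas phase. The next level assigns it a -13.2 kcal/mol reaction energy in electronic energy between the reactant and the product, each at its lowest located minimum at B3LYP-D3(BJ)/6-31G(d)//B3LYP-D3(BJ)/def2-SVP in the gas phase. The third level assigns it a -11.7 kcal/mol reaction energy in electronic energy between the reactant and the product, each at its lowest located minimum at M06-2X/6-31G(d)//B3LYP-D3(BJ)/def2-SVP in the gas phase.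

One question remains for the barrier: how large is the gap between each single-point level and the level of the optimisation?

With B3LYP-D3(BJ)/def2-SVP as the reference, B3LYP-D3(BJ)/6-31G(d)//B3LYP-D3(BJ)/def2-SVP moves the barrier, counted from the reactant at its lowest located minimum, by no more than 0.7 kcal/mol, in electronic energy in the gas phase: the two values count as about the same. With B3LYP-D3(BJ)/def2-SVP as the reference, M06-2X/6-31G(d)//B3LYP-D3(BJ)/def2-SVP gives a barrier, counted from the reactant at its lowest located minimum, that is 5.0 kcal/mol higher, in electronic energy in the gas phase.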